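`C[CH:3]=[N+:1]=[N-:9].CC(=O)C1=CC(=O)[CH:7]=[CH:8]C1=O`

Methyl and one hydrogen sit on C3 in the reaction `C[CH:3]=[N+:1]=[N-:9].CC(=O)C1=CC(=O)[CH:7]=[CH:8]C1=O>>CC(=O)C1=CC(=O)[C@H:7]2[N:9]=[N:1][C@@H:3](C)[C@H:8]2C1=O`, and a ring carbonyl group stands next to each of C7 and C8. The step drawn here, read from left to right, is a 1,3-dipolar cycloaddition of a diazo compound to an alkene. The diazo partner, `C[CH:3]=[N+:1]=[N-:9]`, is diazoethane. Its chain runs from C3 through N1 to N9, with a double bond between C3 and N1 and a double bond between N1 and N9. N1 bears a formal positive charge, and N9, the end of the chain, bears a formal negative charge. The alkene partner, `CC(=O)C1=CC(=O)[CH:7]=[CH:8]C1=O`, is a six-membered ring with two ring carbonyl groups, separated on each side by two ring carbons. One of those pairs is C7 and C8, joined by a double bond, each with one hydrogen. The other pair is also joined by a double bond, and one of its carbons carries an acetyl group. That acetyl-bearing carbon is bonded to the ring carbonyl carbon next to C8, while the ring carbonyl carbon next to C7 has the remaining ring hydrogen-bearing carbon as its other neighbour. Two bonds form in this step: C3-C8 forms, and N9-C7 forms. C3-N1 drops to a single bond, and C8-C7 drops to a single bond. At the saddle point, the reacting atoms C3, N1, N9, C7 and C8 form a ring of five atoms. The product, `CC(=O)C1=CC(=O)[C@H:7]2[N:9]=[N:1][C@@H:3](C)[C@H:8]2C1=O`, contains a new five-membered ring fused to the six-membered ring at C7 and C8. This new ring holds a double bond between N1 and N9, neither of which bears a formal charge. C3 now carries methyl, hydrogen, N1 and C8.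

Barriers from the complex of the two partners, in electronic energy, in the gas phase, on geometries optimised at B3LYP-D3(BJ)/def2-SVP. The two molecules first bind to a complex that lies 11.2 kcal/mol below them at B3LYP-D3(BJ)/def2-SVP; from the separated molecules the saddle point stands at 1.0 kcal/mol: the barriers here count from the complex, where the climb starts. The depth of the complex is no sharp number here: in a double-zeta basis close partners borrow each other's basis functions, and that lowers both the complex and the transition state by a few kcal/mol against the separated molecules. 12.2 kcal/mol at B3LYP-D3(BJ)/def2-SVP, 13.2 kcal/mol at B3LYP-D3(BJ)/def2-TZVP: this step's barrier moves by +1.0 kcal/mol between the two. Over 674 steps of the class, computed alike, that change has a median of +1.0 kcal/mol; its middle eight tenths run from +0.4 kcal/mol to +1.7 kcal/mol: this step lies inside that span. A next step of this class computed alike: its barrier at B3LYP-D3(BJ)/def2-SVP plus the class's median, give or take 0.7 kcal/mol, is what to expect at B3LYP-D3(BJ)/def2-TZVP: it held in eight of ten or more of these steps. For this step the sum is 13.2 kcal/mol and the barrier at B3LYP-D3(BJ)/def2-TZVP 13.2 kcal/mol: 0.0 kcal/mol apart, within the allowance; without the median added the miss is 1.0 kcal/mol; this step is itself among the 674 steps counted.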